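In the reactant `CO[C@@H]1[C@@H](C)[C@@H:4]2[CH:9]=[CH:1][C@H:5]1[N:2]=[N:8]2`, the reacting carbons C4 and C5 are the two bridgeheads, each with one hydrogen. The ring carbon next to C5 bears a methoxy group, and the ring carbon next to C4 bears a methyl group; these two substituted carbons are bonded to each other. The reaction as drawn is `CO[C@@H]1[C@@H](C)[C@@H:4]2[CH:9]=[CH:1][C@H:5]1[N:2]=[N:8]2>>CO[C@@H]1[C@@H](C)[CH:4]=[CH:9][CH:1]=[CH:5]1.[N:8]#[N:2]`. The step drawn here, read from left to right, is a retro-Diels-Alder loss of dinitrogen from the bridged adduct of an azine and an alkene or allene. The nitrogen bridge of the adduct is made up of N2 and N8, linked by a double bond, with N2 attached to C5 and N8 attached to C4. The carbon bridge consists of C9 and C1, also linked by a double bond, with C9 attached to C4 and C1 attached to C5. Two molecules stand on the product side. One is dinitrogen, made up of N2 and N8. The other is a cyclohexadiene with its methoxy and methyl groups on adjacent saturated carbons of a single six-membered ring. C4-N8 breaks, and N2-C5 breaks. No new bond arises between atoms that were apart in the adduct. N8-N2 rises to a triple bond. C4-C9 rises to a double bond, C5-C1 rises to a double bond, and C1-C9 drops to a single bond. The class is one in which one molecule becomes two; energies, geometries and harmonic frequencies alike come from B3LYP-D3(BJ)/def2-SVP, gas phase; both reaction energies are taken between the separate, relaxed molecules of the two sides, the reactant side's energy being taken off the product side's; 298.15 K, every species an ideal gas at 1 atm. This step's reaction energy is -33.8 kcal/mol in electronic energy and -49.2 kcal/mol in free energy: a correction of -15.4 kcal/mol. By itself the entropy term is -12.8 kcal/mol: each of the two products has translation and rotation of its own, where the one reactant had a single share; the rest of the correction, -2.6 kcal/mol, is zero-point energy and thermal enthalpy. For the 8,144 computed steps of whatever class in which one molecule becomes two, the largest with 24 non-hydrogen atoms, the correction has a median of -15.1 kcal/mol, and four in five lie between -17.1 kcal/mol and -13.3 kcal/mol; without a class to go by, the estimate is the electronic reaction energy less 15.1 kcal/mol, give or take 2.0 kcal/mol. That margin comes from the steps counted, most of which lose a small molecule, and does not hold for every class: many steps that split a molecule take off about 18 kcal/mol. In this class by itself 538 steps are counted: a median correction of -15.3 kcal/mol, with four in five from -15.8 kcal/mol to -14.9 kcal/mol; this step's own correction lies inside that range. On a further step of the class the estimate of the reaction energy in free energy is its electronic reaction energy less 15.3 kcal/mol, give or take 0.5 kcal/mol (how far that range reaches from its median); the two margins come from how far the corrections scatter; the error of the level itself is in neither. On this step the coarser rule gives -48.9 kcal/mol against -49.2 kcal/mol computed: 0.3 kcal/mol apart, inside the coarser rule's margin of 2.0 kcal/mol. Worked with the class's median, -33.8 kcal/mol less 15.3 kcal/mol comes to -49.1 kcal/mol, 0.1 kcal/mol from the computed -49.2 kcal/mol, inside the class's margin of 0.5 kcal/mol; here the class's rule comes nearer.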